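`CO[C:6]1=[C:2](OC)[C@H:1](OC(F)(F)F)[C:8]1=O`

Bonds to make and break: look at C8-C1, C8-C6, C2-C1 and C6-C2 in `CO[C:6]1=[C:2](OC)[C@H:1](OC(F)(F)F)[C:8]1=O>>CO[C:6](/[C:2](OC)=[CH:1]/OC(F)(F)F)=[C:8]=O`.

The step drawn here, read from left to right, is an electrocyclic ring opening of a cyclobutenone to a vinylketene.

Left-hand molecule: a four-membered carbon ring with a ketone carbon at C8 and a ring double bond between C6 and C2. C2 and C6 each carry a methoxy group. C1 is the stereocentre of the ring, joined to C2 and C8, and it carries one hydrogen and a trifluoromethoxy group.

Right-hand molecule: an open chain, an isomer of the left-hand one, with the ketene end at C8. C8-C1 breaks, and that is the one bond gone; no new pair of atoms gets joined. C8-C6 rises to a double bond. C8 then stands between two double bonds, one to C6 and one to its oxygen. C2-C1 rises to a double bond. C6-C2 drops to a single bond. C1 is now an alkene carbon and has stopped being a stereocentre. Across C2-C1 as drawn, C6 and the trifluoromethoxy group stand trans, which places that group cis to the methoxy group on C2.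

Only the level of the energy changes: the geometries are those of B3LYP-D3(BJ)/def2-SVP; a reaction energy is the difference between the minima at the two ends of the path; the comparison is of electronic energies in the gas phase.

The reaction energy of this step is 20.5 kcal/mol at B3LYP-D3(BJ)/def2-SVP, 22.9 kcal/mol at ωB97M-V/def2-TZVP: the reaction energy shifts by +2.4 kcal/mol.

Among the 127 steps counted for this class, the median shift is +3.3 kcal/mol and eight of ten fall between +1.9 kcal/mol and +5.0 kcal/mol; among those counted, this step lies inside that span.

As to a further step of the class, the reaction energy at ωB97M-V/def2-TZVP is estimated as the one at B3LYP-D3(BJ)/def2-SVP plus 3.3 kcal/mol, allowing 1.7 kcal/mol, that span's farthest reach from its median; what the margin covers is the shift's spread among the counted steps, not the error of either level.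

On this step: 20.5 kcal/mol plus 3.3 kcal/mol gives 23.8 kcal/mol; at ωB97M-V/def2-TZVP the calculation gives 22.9 kcal/mol; the difference, 0.9 kcal/mol, is inside the margin.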